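On seeing `C(=O)(NO)[C@H]1[N:3](CSC1)Cc1ccc(cc1)-c1ccccc1.C(=C)[CH2:2][Br:7]>>C=C[CH2:2][N@+:3]1(Cc2ccc(-c3ccccc3)cc2)CSC[C@H]1C(=O)NO.[Br-:7]`, the forecaster thought at once of backside attack by N3 at C2. What happens here is a halide displacement at carbon by a tertiary amine. Reading the drawing: N3 sits in a five-membered ring that also holds one sulfur atom, and C2 is the methylene carbon that bears the bromine. N3-C2 forms and C2-Br7 breaks. In the product N3 has four carbon substituents and a positive formal charge, and the bromine is a bromide anion.

The forecaster reasoned that two neutral partners must separate into a cation and an anion here. It argued that nothing around them would shield this charge, and that the transition state should pay for it. The vinyl group next to C2 should lower the barrier, and bromide should leave readily. Against that, N3 should be hard to reach, since the biphenylmethyl group and the neighbouring hydroxamic acid group should stand in the way. Its lone pair should also be less available. The forecaster argued that the acidic hydrogens of the hydroxamic acid group could reach the departing bromide and lower the barrier from inside the molecule. From these points the forecaster inferred one figure for the barrier. The forecaster expected C2-Br7 to be strongly stretched at the saddle point. The forecaster reasoned that the groups around N3 should keep N3-C2 from getting short there.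

Now the calculation. Both geometries and energies stem from a neural network potential named OrbMol v2. Barriers count from the complex of both partners, as gas-phase electronic energy, where nothing else is named.

How high is the step? The calculation returns a barrier that comes to 32.5 kcal/mol. The blind forecast of 19.0 kcal/mol for the barrier lay 13.5 kcal/mol too low. The path was followed from a single initial conformer.

On to the geometry, one bond at a time. Bond orders (Wiberg) and charges are from GFN2-xTB. For the new bond, the product has N3-C2 measuring 1.53 Å at the end of the path, and the computed saddle point shows N3-C2 at 2.01 Å in the transition state. The forecast of 2.08 Å for N3-C2 turned out 0.07 Å too long. The same bond shows a bond order of 0.32 for N3-C2.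

C2-Br7 is the other bond to read. In the reactant the calculation finds C2-Br7 of length 1.96 Å at the start of the path. At the saddle point this bond has a bond order of 0.45 for C2-Br7 in the transition structure, and the three reacting atoms span an angle N3-C2-Br7 of 148° at the saddle point. The same structure shows a C2-Br7 length of 2.60 Å at the transition state. The guess of 2.55 Å for C2-Br7 turned out 0.05 Å too short. The potential was built to copy ωB97M-V in def2-TZVPD.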